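`c1cc2c(cc1OCCCN1CCCCC1)[C:5](=[O:2])CC2.[MnH:4]<-1<-2(<-[NH:7](CC[P:8]1(C(C)C)C(C)C)CC[P:3]2(C(C)C)C(C)C)(<-[C-]#[O+])<-[C-]#[O+]`

Both sides of this step keep the same frames: a benzene ring fused to a five-membered carbon ring, an ether tail ending in a piperidine ring, and a manganese centre that holds P3, P8 and N7 throughout.

`c1cc2c(cc1OCCCN1CCCCC1)[C:5](=[O:2])CC2.[MnH:4]<-1<-2(<-[NH:7](CC[P:8]1(C(C)C)C(C)C)CC[P:3]2(C(C)C)C(C)C)(<-[C-]#[O+])<-[C-]#[O+]>>[Mn+:4]<-1<-2(<-[P:3](C(C)C)(CC[NH:7]1CC[P:8]2(C(C)C)C(C)C)C(C)C)(<-[C-]#[O+])<-[C-]#[O+].c1cc2c(cc1OCCCN1CCCCC1)[C@H:5]([O-:2])CC2`

What happens here is a hydride transfer from manganese to a carbonyl carbon, which gives an ion pair. As drawn, C5-H4 forms, and Mn4-H4 breaks. The neural network potential OrbMol v2 produced the coordinates and energies.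

Read the metal side first. At the start Mn4 holds two carbon monoxide ligands and an amine pincer with two diisopropylphosphino arms. In the drawing an arrow marks a bond for which the ligand gives both electrons. H4 sits directly on Mn4, and N7 carries H7. On the organic side, C5 belongs to the five-membered ring, bears O2 and is bonded to the benzene ring. The atoms to watch are therefore H4, C5, O2 and H7.

The drawing leaves several matters open. Are the partners apart at the outset? The two molecules make up a single complex at the start. Which spin state applies to the metal? The complex was treated as a singlet at all three points. Does H4 part from Mn4 entirely by the finish? The drawing leaves it out, but at the end H4 is still held by Mn4 as well. Where does O2 end up? The step ends at an ion pair, in which O2 is held by H7 on N7. The drawn finish puts a positive charge on Mn4 and a negative charge on O2, with C5 now a stereocentre carrying the former H4.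

For the shape, attention goes to the top. No bond lengths are given for the start and the end, as too few were checked. C5-H4 comes to 1.61 Å at the top, and Mn4-H4 is 1.72 Å at the top. The angle Mn4-H4-C5 measures 146° at the top. O2-C5 reads 1.25 Å at the top. On the pincer, Mn4-N7 is 2.14 Å at the top, and Mn4-P3 measures 2.28 Å at the top. Mn4-P8 is 2.32 Å at the top. Turning to the nitrogen side, N7-H7 is 1.03 Å at the top, and O2···H7 measures 1.98 Å at the top.

Now the energies. OrbMol v2 approximates ωB97M-V/def2-TZVPD, and a small network trained at that level on like steps corrected its electronic energies. Electronic energies hold no zero-point energy, while a hydrogen moves in this step. Counting starts at the starting form, in gas-phase electronic energy. From this zero, the climb to the top is a 10.6 kcal/mol barrier. The barrier starts from a single conformer and arrangement of the partners, and a lower one may exist. The end lies 7.2 kcal/mol above the start, which leaves 3.4 kcal/mol for the reverse step. The other steps of the cycle were not calculated.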